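The bonds to be made and broken stand between the labelled atoms of `CC(=O)/[CH:1]=[CH:2]\[CH:3]=[CH:6]/[CH:8]=[CH2:9]>>CC(=O)[C@H:1]1[CH2:9][CH:8]=[CH:6][CH:3]=[CH:2]1`. The step drawn here, read from left to right, is a 6 pi electrocyclic ring closure. The reactant is an open chain of six labelled carbons, joined in the order C1, C2, C3, C6, C8, C9, in which three double bonds alternate with two single bonds. C9 is a methylene end and bears two hydrogens. C1, at the other end of the triene, bears one hydrogen and an acetyl group, which makes the molecule a neutral methyl ketone with its carbonyl group conjugated to the triene. C2, C3, C6 and C8 each bear one hydrogen and no substituent. As drawn, C2 and C8 stand on the same side of the C6-C3 double bond, and the acetyl group and C3 stand on the same side of the C2-C1 double bond. The one bond to be made joins the two ends of the chain: C9-C1 forms. No bond breaks outright. C2-C1 drops to a single bond, C6-C3 drops to a single bond, and C9-C8 drops to a single bond. C3-C2 rises to a double bond, and C8-C6 rises to a double bond. No hydrogen moves, and the acetyl group stays on its carbon. The product is a cyclohexadiene with a new six-membered carbocycle. C1 now bears a hydrogen, the acetyl group and two ring carbons, and it is a stereocentre as drawn, while C9 is now a ring methylene.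

Barriers from the reactant at its lowest located minimum, in electronic energy, in the gas phase, on geometries optimised at B3LYP-D3(BJ)/def2-SVP. The barrier of this step: 29.9 kcal/mol at B3LYP-D3(BJ)/def2-SVP; 29.6 kcal/mol at B3LYP-D3(BJ)/def2-TZVP; the move, -0.3 kcal/mol. Among the 171 steps of its class computed alike the median move is +0.6 kcal/mol; between +0.1 kcal/mol and +1.0 kcal/mol lie eight of ten: this step lies under the lower end of that span. In eight of ten or more of these steps the class's median, added to the barrier at B3LYP-D3(BJ)/def2-SVP, gave the barrier at B3LYP-D3(BJ)/def2-TZVP to within 0.5 kcal/mol: on a next step of the class computed alike allow for that much. On this step itself 29.9 kcal/mol with the median added gives 30.5 kcal/mol, 0.9 kcal/mol from the 29.6 kcal/mol at B3LYP-D3(BJ)/def2-TZVP: outside that allowance; taken as it is, the barrier at B3LYP-D3(BJ)/def2-SVP misses that at B3LYP-D3(BJ)/def2-TZVP by 0.3 kcal/mol; this step is itself among the 171 steps counted.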